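At first sight of the two molecules, the forecaster thought of the alkene and of the two cyano groups that share one of its carbons. The step as drawn is `Clc1ccc([N:4]=[N+:6]=[N-:9])cc1.N#C[C:3](C#N)=[CH2:2]>>N#C[C:3]1(C#N)[N:4](c2ccc(Cl)cc2)[N:6]=[N:9][CH2:2]1`. As drawn, from left to right, this step is a 1,3-dipolar cycloaddition of an azide to an alkene. Partner A is `[N-:9]=[N+:6]=[N:4]c1ccc(Cl)cc1`, which bears N4, N6 and N9, and partner B is `[CH2:2]=[C:3](C#N)C#N`, which bears C2 and C3.

In the drawing, N4 carries the chloroaryl ring, N6 is the central atom of the nitrogen chain with a formal plus charge, and N9 is the free end of that chain with a formal minus charge. C3 carries both cyano groups, C2 is the methylene end, and these two carbons share the double bond of partner B. The bonds N4-C3 and N9-C2 form, and each joins a nitrogen of partner A to a carbon of partner B. C3-C2 drops to a single bond, N4-N6 drops to a single bond, and a ring of five atoms closes. The chlorine and the two cyano groups stand unchanged on both sides of the drawing.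

The forecaster reasoned that the cyano groups would polarise the alkene strongly and that C2 would be the electrophilic site. It argued that C3 would bear the developing negative charge. It mistook N9 for the most nucleophilic nitrogen, which in an azide is the substituted one, here N4, and so reasoned that N9 attacking C2 should be the main interaction. N9-C2 should therefore be short and advanced at the transition state. The forecaster expected N4-C3 to trail, because on the same mistaken premise N4 should be the less nucleophilic end. The forecaster pictured a clearly uneven saddle point, with a definite length guessed for each forming bond. The forecaster judged that the alkene and what it took for the nucleophilic azide end would be a good match. It thought the climb should be relatively easy for an azide and an alkene, and it expected an entropic cost and lost conjugation in the azide to weigh against that. The forecaster concluded that the transition state would be central, because one bond should be fairly advanced and the ring largely shaped.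

The geometry of the saddle point is the place to begin. The optimised structure has N9-C2 at 1.88 Å at the transition state, and the forecast of 2.10 Å for N9-C2 came out 0.22 Å too long. The bond at the aryl-bearing nitrogen comes out as N4-C3 at 2.33 Å. The forecast of 2.40 Å for N4-C3 came out 0.07 Å too long, which counts as a hit. The closed ring has N4-C3 at 1.47 Å at the product end of the path and N9-C2 at 1.47 Å.

How far has each bond come at the saddle point? The bond orders are of Wiberg's kind, in the IAO basis and the charges are IAO charges, at B3LYP-D3(BJ)/def2-SVP. Across the forming ring the saddle point carries an N9-C2 bond order of 0.52 at the transition state and an N4-C3 bond order of 0.22. The bonds inherited from the two partners stand at an N4-N6 bond order of 1.44, a C3-C2 bond order of 1.34 and an N9-N6 bond order of 2.02. Measured along the path, N9-C2 has made 51% of its change in bond order, and N4-C3 has made 23% of its change in bond order. On average the two forming bonds stand at 37% of their change in bond order, and the calculation assigns the two bonds a synchronicity of 0.62 at the transition state. The blind forecast that the transition state would be central does not hold: the saddle point is early. As for the sequence, along the path N9-C2 changes before N4-C3, and the path runs in one stage.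

What happens to the charge of each partner on the way up? Partner A has given up 0.12 e of charge at the transition state, and partner B has taken up 0.12 e of charge at the transition state.

Energies are the remaining question. The setting, unless another is named: free energy (harmonic, 1 atm), ωB97M-V/def2-TZVP//B3LYP-D3(BJ)/def2-SVP, the gas phase, with a barrier measured from the complex of the two partners. The orbitals of the two partners can be taken in turn. Partner A has the HOMO of partner A at -6.4 eV at B3LYP-D3(BJ)/def2-SVP and the LUMO of partner A at -1.3 eV at B3LYP-D3(BJ)/def2-SVP. Partner B has the HOMO of partner B at -8.6 eV at B3LYP-D3(BJ)/def2-SVP and the LUMO of partner B at -3.0 eV at B3LYP-D3(BJ)/def2-SVP. The gap from the HOMO of partner A to the LUMO of partner B at B3LYP-D3(BJ)/def2-SVP, 3.4 eV, is smaller than the gap from the HOMO of partner B to the LUMO of partner A at B3LYP-D3(BJ)/def2-SVP, 7.3 eV.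

What does it cost to bring each partner into its saddle-point shape? The electronic distortion energy of partner B at B3LYP-D3(BJ)/def2-SVP in the gas phase, 9.5 kcal/mol, is smaller than that of partner A, 22.1 kcal/mol. Opposite that cost the calculation sets an electronic interaction energy of -20.9 kcal/mol between the two distorted partners at the transition state at B3LYP-D3(BJ)/def2-SVP in the gas phase. The step as a whole comes with a reaction energy that comes to -9.8 kcal/mol in free energy (harmonic, 1 atm) between the minima at the two ends of the path at ωB97M-V/def2-TZVP//B3LYP-D3(BJ)/def2-SVP in the gas phase.

The height of the climb closes the account. In the calculation, on the geometries optimised at B3LYP-D3(BJ)/def2-SVP, the saddle point's and those of the minima on both sides, the barrier in free energy (harmonic, 1 atm) above the complex of the two partners in the gas phase comes to 20.3 kcal/mol at B3LYP-D3(BJ)/def2-SVP, 18.9 kcal/mol at B3LYP-D3(BJ)/6-31G(d), 20.0 kcal/mol at PBE0-D3(BJ)/def2-TZVP, 24.7 kcal/mol at ωB97X-D/6-311+G(d,p) and 25.5 kcal/mol at ωB97M-V/def2-TZVP. The blind forecast of 20.0 kcal/mol for the barrier in free energy (harmonic, 1 atm) above the complex of the two partners at ωB97M-V/def2-TZVP//B3LYP-D3(BJ)/def2-SVP in the gas phase came out 5.5 kcal/mol too low.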